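Bonds to keep track of, with the labels of the step as drawn: `C[C:2]1=[CH:4][C:7](=O)[C@:6]1(C)CC#N>>C/[C:2]([CH:4]=[C:7]=O)=[C:6](/C)CC#N`. C7-C6 breaks, and that opens the ring. C7-C4 rises to a double bond, C2-C6 rises to a double bond, and C4-C2 drops to a single bond.

Reading the left side: a four-membered ring of carbons with a carbonyl group at C7. C6 carries a methyl group and a cyanomethyl arm and is bonded to C2 and C7. C2 carries the other methyl group, and C4 carries one hydrogen. On the right side the ring is gone. C7 keeps its oxygen and ends the chain as the ketene carbon, C4 stands between C7 and C2, and C6 keeps its methyl group and its cyanomethyl arm. The cyano group takes no part in any of these bond changes.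

As drawn, from left to right, this step is an electrocyclic ring opening of a cyclobutenone to a vinylketene.

The saddle point between these two structures and the minima on both sides were optimised at B3LYP-D3(BJ)/def2-SVP. Every other level below is a single point on those geometries. Open questions for these notes: how high is the barrier at the geometry's own level, how far does that number shift at each other level, and what does the reaction energy come to at each of them? Unless something else is named, an energy here is an electronic energy at B3LYP-D3(BJ)/def2-SVP in the gas phase, and a barrier is counted from the reactant at its lowest located minimum.

Shifts before barriers, one level at a time. Same functional, other basis set: set against B3LYP-D3(BJ)/def2-SVP, B3LYP-D3(BJ)/def2-TZVP//B3LYP-D3(BJ)/def2-SVP lowers the barrier, counted from the reactant at its lowest located minimum, by 1.3 kcal/mol, both in electronic energy in the gas phase. Next comes a second functional: set against B3LYP-D3(BJ)/def2-SVP, M06-2X/6-311+G(d,p)//B3LYP-D3(BJ)/def2-SVP raises the barrier, counted from the reactant at its lowest located minimum, by 2.8 kcal/mol, both in electronic energy in the gas phase. That second functional on another basis set gives this: set against B3LYP-D3(BJ)/def2-SVP, M06-2X/def2-TZVP//B3LYP-D3(BJ)/def2-SVP raises the barrier, counted from the reactant at its lowest located minimum, by 2.4 kcal/mol, both in electronic energy in the gas phase. Finally a third functional, back on the basis set of the geometry's own level: set against B3LYP-D3(BJ)/def2-SVP, ωB97X-D/def2-SVP//B3LYP-D3(BJ)/def2-SVP raises the barrier, counted from the reactant at its lowest located minimum, by 5.4 kcal/mol, both in electronic energy in the gas phase.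

For the barriers themselves, in the same order with the geometry's own level at the head, on the geometries optimised at B3LYP-D3(BJ)/def2-SVP, the saddle point's and those of the minima on both sides, the barrier in electronic energy above the reactant at its lowest located minimum in the gas phase comes to 29.5 kcal/mol at B3LYP-D3(BJ)/def2-SVP, 28.1 kcal/mol at B3LYP-D3(BJ)/def2-TZVP, 32.3 kcal/mol at M06-2X/6-311+G(d,p), 31.8 kcal/mol at M06-2X/def2-TZVP and 34.9 kcal/mol at ωB97X-D/def2-SVP.

Now the other end of the step, the two sides as relaxed minima, in the same order again. At the head stands a reaction energy in electronic energy between the separate, relaxed molecules of the two sides at B3LYP-D3(BJ)/def2-SVP in the gas phase that comes to 2.2 kcal/mol. Next comes a reaction energy in electronic energy between the separate, relaxed molecules of the two sides at B3LYP-D3(BJ)/def2-TZVP//B3LYP-D3(BJ)/def2-SVP in the gas phase that comes to 0.0 kcal/mol. With the second functional the calculation has a reaction energy in electronic energy between the separate, relaxed molecules of the two sides at M06-2X/6-311+G(d,p)//B3LYP-D3(BJ)/def2-SVP in the gas phase that comes to 3.4 kcal/mol. Its other basis set brings a reaction energy in electronic energy between the separate, relaxed molecules of the two sides at M06-2X/def2-TZVP//B3LYP-D3(BJ)/def2-SVP in the gas phase that comes to 1.9 kcal/mol. The third functional closes these notes with a reaction energy in electronic energy between the separate, relaxed molecules of the two sides at ωB97X-D/def2-SVP//B3LYP-D3(BJ)/def2-SVP in the gas phase that comes to 7.4 kcal/mol.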